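In the furan `C=C/C=C/[c:1]1o[cH:6][cH:3][cH:8]1`, C1 carries the butadienyl chain, while C6, the other carbon bonded to the ring oxygen, carries only hydrogen. In the aldehyde `COC(=O)C[CH:5]=[O:7]`, C5 carries a methylene group that leads on to the ester group, and O7 is the aldehyde oxygen. The reaction as drawn is `C=C/C=C/[c:1]1o[cH:6][cH:3][cH:8]1.COC(=O)C[CH:5]=[O:7]>>C=C/C=C/[C@@:1]12O[C@@H:6]([CH:3]=[CH:8]1)[C@H:5](CC(=O)OC)[O:7]2`.

As drawn, from left to right, this step is a hetero-Diels-Alder reaction of a diene with a heterodienophile.

Two bonds form, C6-C5 and C1-O7. C5-O7, C6-C3 and C8-C1 each drop to a single bond, and C3-C8 rises to a double bond. In the product, the ring oxygen still links C1 and C6. At the saddle point the reacting atoms form a ring of six atoms, and the shape is exo. The saddle point and the minima on both sides were optimised at B3LYP-D3(BJ)/def2-SVP, and every other level here is a single point on those geometries.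

How high does the saddle point stand at the level of its own geometry? What does each of the other levels give for this saddle point, and how far does each stand from that reference? What reaction energy belongs to each level?

For the energies, the level is B3LYP-D3(BJ)/def2-SVP in the gas phase, the energies are given in electronic energy and a barrier is counted from the separated molecules, unless something else is named. The optimisation itself leads to a 21.7 kcal/mol barrier in electronic energy above the separated molecules at B3LYP-D3(BJ)/def2-SVP in the gas phase. The next single point brings a new basis set, and the calculation arrives at a 20.1 kcal/mol barrier in electronic energy above the separated molecules at B3LYP-D3(BJ)/6-31G(d)//B3LYP-D3(BJ)/def2-SVP in the gas phase. A new functional on that basis set yields a 21.4 kcal/mol barrier in electronic energy above the separated molecules at M06-2X/6-31G(d)//B3LYP-D3(BJ)/def2-SVP in the gas phase. Back on the basis set of the geometry, a further functional gives an 18.1 kcal/mol barrier in electronic energy above the separated molecules at PBE0-D3(BJ)/def2-SVP//B3LYP-D3(BJ)/def2-SVP in the gas phase. Another functional on that basis set comes to a 22.6 kcal/mol barrier in electronic energy above the separated molecules at ωB97X-D/def2-SVP//B3LYP-D3(BJ)/def2-SVP in the gas phase. The final single point keeps that functional and changes the basis set, with a 25.9 kcal/mol barrier in electronic energy above the separated molecules at ωB97X-D/def2-TZVP//B3LYP-D3(BJ)/def2-SVP in the gas phase as its result.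

Now the balance between the two sides of the step. The first two levels supply an 8.8 kcal/mol reaction energy in electronic energy between the separate, relaxed molecules of the two sides at B3LYP-D3(BJ)/def2-SVP in the gas phase and a 6.8 kcal/mol reaction energy in electronic energy between the separate, relaxed molecules of the two sides at B3LYP-D3(BJ)/6-31G(d)//B3LYP-D3(BJ)/def2-SVP in the gas phase. The next two supply a -0.2 kcal/mol reaction energy in electronic energy between the separate, relaxed molecules of the two sides at M06-2X/6-31G(d)//B3LYP-D3(BJ)/def2-SVP in the gas phase and a 1.1 kcal/mol reaction energy in electronic energy between the separate, relaxed molecules of the two sides at PBE0-D3(BJ)/def2-SVP//B3LYP-D3(BJ)/def2-SVP in the gas phase. The remaining pair supplies a 3.1 kcal/mol reaction energy in electronic energy between the separate, relaxed molecules of the two sides at ωB97X-D/def2-SVP//B3LYP-D3(BJ)/def2-SVP in the gas phase and a 7.2 kcal/mol reaction energy in electronic energy between the separate, relaxed molecules of the two sides at ωB97X-D/def2-TZVP//B3LYP-D3(BJ)/def2-SVP in the gas phase.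

That leaves the distance of each single point from the reference, taken in the same sequence. For the first of them, with B3LYP-D3(BJ)/def2-SVP as the reference, B3LYP-D3(BJ)/6-31G(d)//B3LYP-D3(BJ)/def2-SVP gives a barrier, counted from the separated molecules, that is 1.6 kcal/mol lower, in electronic energy in the gas phase. In the second case, with B3LYP-D3(BJ)/def2-SVP as the reference, M06-2X/6-31G(d)//B3LYP-D3(BJ)/def2-SVP moves the barrier, counted from the separated molecules, by no more than 0.3 kcal/mol, in electronic energy in the gas phase: the two values count as about the same. In the third case, with B3LYP-D3(BJ)/def2-SVP as the reference, PBE0-D3(BJ)/def2-SVP//B3LYP-D3(BJ)/def2-SVP gives a barrier, counted from the separated molecules, that is 3.6 kcal/mol lower, in electronic energy in the gas phase. In the fourth case, with B3LYP-D3(BJ)/def2-SVP as the reference, ωB97X-D/def2-SVP//B3LYP-D3(BJ)/def2-SVP moves the barrier, counted from the separated molecules, by no more than 0.9 kcal/mol, in electronic energy in the gas phase: the two values count as about the same. Finally, with B3LYP-D3(BJ)/def2-SVP as the reference, ωB97X-D/def2-TZVP//B3LYP-D3(BJ)/def2-SVP gives a barrier, counted from the separated molecules, that is 4.2 kcal/mol higher, in electronic energy in the gas phase.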